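A: Begin with what the forecaster could see: the drawn structures, the list of bonds that change, the level and the medium. It saw no number from the calculation.

B: And the structures themselves?

A: The reactant is `CC(C)(C)[C:5]1=[CH:3][CH2:1][O:2][S@:6](=O)[CH2:4]1`, a ring of six atoms as drawn, with sulfur, oxygen and four carbons in it. The tert-butyl group stands on C5. The products are the diene `C=CC(=C)C(C)(C)C` and `O=S=O`.

B: Which bonds are at stake?

A: C4-S6 breaks and C1-O2 breaks. C5-C3 drops to a single bond. C4-C5 rises to a double bond, and C3-C1 rises to a double bond as well. O2-S6 gains double-bond character.

B: How did the forecaster get from there to a barrier?

A: The forecaster reasoned that six electrons circulate around the ring in a pericyclic way. It reasoned that charges need not build up much, so the climb should stay small enough for gentle warming to do. The forecaster thought the tert-butyl group would take a further bit off the barrier.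

B: And the two breaking bonds?

A: The forecaster argued that the carbon-sulfur bond is the weaker of the two in the reactant. It expected that bond to be stretched to a noticeably greater distance than the carbon-oxygen bond.

B: Where on the path would the saddle point lie?

A: The forecaster judged the fragmentation to be only mildly uphill and pictured the bonds as stretched but not gone. A saddle point near the middle of the path was what it expected.

B: Then to the calculation, geometry before energy. Where do the two bonds start?

A: The optimised reactant has C4-S6 at 1.85 Å at the reactant end of the path and C1-O2 at 1.43 Å.

B: Take the sulfur side at the saddle point.

A: There the reacting atoms form a ring of six, endo, with C4-S6 at 2.22 Å at the transition state. The forecast of 2.45 Å for C4-S6 is 0.23 Å longer than the calculated value.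

B: Now the oxygen side.

A: The same structure shows C1-O2 at 1.99 Å. On this distance: the forecast of 2.05 Å for C1-O2 is 0.06 Å longer than the calculated value and counts as a hit.

B: Lengths are one gauge. What do the bond orders say?

A: A word on terms: by bond order is meant the Wiberg bond order in the IAO basis, by charge the IAO charge, at B3LYP-D3(BJ)/def2-SVP. For the breaking pair, the bond order of C1-O2 at the transition state, 0.38, is smaller than that of C4-S6, 0.44.

B: And as a share of the whole change?

A: C4-S6 has covered 52% of the way to its product bond order at the transition state, and C1-O2 has covered 61% of the way to its product bond order. On average the two breaking bonds stand at 56% of their change in bond order.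

B: The carbon skeleton?

A: The calculation finds C4-C5 with a bond order of 1.33, C3-C1 with a bond order of 1.45 and C5-C3 with a bond order of 1.41. The path has a single stage.

B: So, the place of the saddle point on the path?

A: The blind forecast that the transition state would be central holds: the saddle point is central.

B: Energies, then. By which convention?

A: For the energies, what follows is electronic energy at ωB97M-V/def2-TZVP on geometries from B3LYP-D3(BJ)/def2-SVP in the gas phase wherever nothing else is named, with each barrier counted from the minimum at the reactant end of the path. The fragmentation comes with a 7.2 kcal/mol reaction energy in electronic energy between the minima at the two ends of the path at ωB97M-V/def2-TZVP//B3LYP-D3(BJ)/def2-SVP in the gas phase.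

B: How high is the climb?

A: The saddle point stands for a 24.6 kcal/mol barrier in electronic energy above the minimum at the reactant end of the path at ωB97M-V/def2-TZVP//B3LYP-D3(BJ)/def2-SVP in the gas phase. As to that height, the blind forecast of 22.0 kcal/mol for the barrier in electronic energy above the minimum at the reactant end of the path at ωB97M-V/def2-TZVP//B3LYP-D3(BJ)/def2-SVP in the gas phase lies 2.6 kcal/mol under the calculated value.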